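`[H]/N=[C:1](/[C:3](N)=[N:9]/N)[N:6](C)N`

Two bonds carry the step as drawn: N6-N9 forms and N6-C1 breaks. In the reactant `[H]/N=[C:1](/[C:3](N)=[N:9]/N)[N:6](C)N` the nitrogen N6, which bears a methyl group and an amino group, is attached to the imine carbon C1. C1 is joined to C3, and C3 holds an amino group and a double bond to N9, itself substituted by an amino group. In the product `C[N:6](N)[N:9](N)[C:3](N)=[C:1]=N` N6 has left C1 and sits on N9, so the methylated hydrazine unit has migrated from carbon to nitrogen across the C1-C3 link. The drawn structures show the accompanying changes. C1-C3 rises to a double bond. C3-N9 drops to a single bond. C1 is left with two double bonds, one to C3 and one to its own nitrogen. At the saddle point the reacting atoms C1, C3, N9 and N6 form a ring of four atoms.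

The whole rearrangement is thus a shift of one substituent between the ends of a three-atom chain, passing through that four-membered arrangement. What does such a passage cost, and where does the product lie relative to the reactant? A second question is the real subject of this discussion: how much does the answer move when the same stationary points are evaluated with other functionals and another basis set?

A convention is needed at this point: what follows is electronic energy at B3LYP-D3(BJ)/def2-SVP in the gas phase wherever nothing else is named, with each barrier counted from the minimum at the reactant end of the path. For the climb to the saddle point the calculation gives a 78.2 kcal/mol barrier in electronic energy above the minimum at the reactant end of the path at B3LYP-D3(BJ)/def2-SVP in the gas phase. For the product side it gives a reaction energy of 55.7 kcal/mol in electronic energy between the minima at the two ends of the path at B3LYP-D3(BJ)/def2-SVP in the gas phase.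

The nearest relative of the optimisation level is the same functional and basis set with the dispersion correction removed. Here the calculation yields a 79.0 kcal/mol barrier in electronic energy above the minimum at the reactant end of the path at B3LYP/def2-SVP//B3LYP-D3(BJ)/def2-SVP in the gas phase, alongside a reaction energy of 55.5 kcal/mol in electronic energy between the minima at the two ends of the path at B3LYP/def2-SVP//B3LYP-D3(BJ)/def2-SVP in the gas phase. On the role of the correction, at B3LYP-D3(BJ)/def2-SVP, in electronic energy, the D3(BJ) dispersion term moves the barrier, counted from the minimum at the reactant end of the path, by 0.7 kcal/mol, which counts as about the same.

Next in line is a different functional with the triple-zeta basis set. It returns an 80.0 kcal/mol barrier in electronic energy above the minimum at the reactant end of the path at M06-2X/def2-TZVP//B3LYP-D3(BJ)/def2-SVP in the gas phase, and for the product a reaction energy of 55.2 kcal/mol in electronic energy between the minima at the two ends of the path at M06-2X/def2-TZVP//B3LYP-D3(BJ)/def2-SVP in the gas phase. Against the optimisation level, going from B3LYP-D3(BJ)/def2-SVP to M06-2X/def2-TZVP//B3LYP-D3(BJ)/def2-SVP, in electronic energy in the gas phase, raises the barrier, counted from the minimum at the reactant end of the path, by 1.8 kcal/mol.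

The remaining functional uses that same triple-zeta basis set. The calculation gives a 79.4 kcal/mol barrier in electronic energy above the minimum at the reactant end of the path at ωB97M-V/def2-TZVP//B3LYP-D3(BJ)/def2-SVP in the gas phase, with a reaction energy of 55.4 kcal/mol in electronic energy between the minima at the two ends of the path at ωB97M-V/def2-TZVP//B3LYP-D3(BJ)/def2-SVP in the gas phase. For this last comparison, going from B3LYP-D3(BJ)/def2-SVP to ωB97M-V/def2-TZVP//B3LYP-D3(BJ)/def2-SVP, in electronic energy in the gas phase, raises the barrier, counted from the minimum at the reactant end of the path, by 1.1 kcal/mol.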